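Question: how high is the barrier of the step in which `[H]/N=N/C(N)=C/C` takes up `O=C=O`, and how far does that number differ from level to level?

Answer: in `[H]/N=N/[C:2](=[CH:5]/C)[NH2:3]`, C2 carries three neighbours: the amino nitrogen N3, a nitrogen-nitrogen double bond capped by hydrogen, and C5, joined to C2 by a double bond. C5 bears a methyl group and one hydrogen. N3 bears H3. In `O=[C:8]=[O:1]`, the central carbon C8 holds two doubly bonded oxygens, one of which is O1. The drawn product is `[H]/[N:3]=[C:2](\N=N\[H])[CH:5](C)[C:8](=O)[OH:1]`, where C5 carries a carboxylic acid group and N3 is doubly bonded to C2.

Reading the two sides against each other gives the changes. C5-C8 forms, joining the carbon of the alkene to the carbon of carbon dioxide. N3-H3 breaks and O1-H3 forms, which passes the hydrogen from nitrogen to oxygen. C5-C2 drops to a single bond, C2-N3 rises to a double bond, and C8-O1 drops to a single bond. All of this happens in the same step. At the saddle point the reacting atoms C5, C8, O1, H3, N3 and C2 form a ring of six atoms.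

That saddle point and the minima on both sides were optimised at B3LYP-D3(BJ)/def2-SVP, and every other level is a single point on those geometries. Two things are open. What does each change of level do to the barrier, and what is the barrier at each level? The level is B3LYP-D3(BJ)/def2-SVP in the gas phase and the energies are given in electronic energy, unless something else is named; a barrier is counted from the separated molecules.

Begin with the dispersion term of the geometry's own level. At B3LYP-D3(BJ)/def2-SVP, in electronic energy, the D3(BJ) dispersion term lowers the barrier, counted from the separated molecules, by 4.8 kcal/mol. Now the move to another level. Set against B3LYP-D3(BJ)/def2-SVP, M06-2X/def2-TZVP//B3LYP-D3(BJ)/def2-SVP raises the barrier, counted from the separated molecules, by 6.2 kcal/mol, both in electronic energy in the gas phase. One level remains for the same comparison. Set against B3LYP-D3(BJ)/def2-SVP, ωB97M-V/def2-TZVP//B3LYP-D3(BJ)/def2-SVP raises the barrier, counted from the separated molecules, by 4.6 kcal/mol, both in electronic energy in the gas phase.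

With the shifts stated, the barriers themselves come in the same order of levels. On the geometries optimised at B3LYP-D3(BJ)/def2-SVP, the saddle point's and those of the minima on both sides, the barrier in electronic energy above the separated molecules in the gas phase comes to 24.4 kcal/mol at B3LYP-D3(BJ)/def2-SVP, 29.1 kcal/mol at B3LYP/def2-SVP, 30.6 kcal/mol at M06-2X/def2-TZVP and 29.0 kcal/mol at ωB97M-V/def2-TZVP.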